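How high is the barrier for `COB(OC)/[CH:3]=[CH:6]/C.FC(F)(F)[C:1](=[O:8])[O:5][OH:2]>>COB(OC)[C@@H:3]1[C@@H:6](C)[O:2]1.FC(F)(F)[C:1]([OH:8])=[O:5]`, and what does its transition state look like?

The forecaster reasoned that the trifluoromethyl group would strongly withdraw electron density from the peracid and make O2 a much better electrophile. Let us place that thought in the drawing. As drawn, from left to right, this step is an epoxidation of an alkene by a peracid (the Prilezhaev reaction). Partner A is `C/[CH:6]=[CH:3]/B(OC)OC`, which bears C3 and C6, and partner B is `[O:8]=[C:1]([O:5][OH:2])C(F)(F)F`, which bears C1, O2, O5, O8 and H2. In the drawing, C6 carries a methyl group and C3 carries the boron atom with its two methoxy groups. C6-O2, C3-O2 and H2-O8 form, and O2-H2 and O2-O5 break. The products are the epoxide `COB(OC)[C@H]1O[C@@H]1C` and the acid `O=C(O)C(F)(F)F`.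

The trifluoromethyl group should weaken O2-O5 too, which should bring the barrier below that of an ordinary peracid. On partner A the methyl group should raise the nucleophilicity of the double bond. The boron centre might pull some density out of that bond, but the two methoxy groups should feed it back. The forecaster concluded that partner A would behave roughly like a simple disubstituted alkene.

For the shape of the transition state, the forecaster argued that positive charge at C6 would be stabilised by the methyl group. O2 should therefore lean toward C3, and C6-O2 should be the longer of the two carbon-oxygen contacts. Proton transfer should lag behind oxygen transfer, and H2 should stay mostly bound to O2. The forecaster pictured O2-O5 as stretched, with both new carbon-oxygen bonds still long and the proton only partly moved. The forecaster concluded that the transition state would be central.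

Now we can turn to the calculation, and we begin with the energies. Unless something else is named, an energy here is an enthalpy at ωB97X-D/def2-TZVP on geometries from B3LYP-D3(BJ)/def2-SVP in the gas phase and a barrier is counted from the separated molecules. Overall the step has a reaction energy of -50.6 kcal/mol in enthalpy between the separate, relaxed molecules of the two sides at ωB97X-D/def2-TZVP//B3LYP-D3(BJ)/def2-SVP in the gas phase. Reaching the transition state means distorting both partners and letting them interact. The 1.8 kcal/mol of electronic energy to distort partner A, the 22.7 kcal/mol of electronic energy to distort partner B and the electronic interaction energy of -22.2 kcal/mol between them add up to the barrier of 2.3 kcal/mol in electronic energy above the separated molecules at B3LYP-D3(BJ)/def2-SVP in the gas phase. For the enthalpy, the calculation gives a barrier of 15.7 kcal/mol in enthalpy above the separated molecules at ωB97X-D/def2-TZVP//B3LYP-D3(BJ)/def2-SVP in the gas phase. The blind forecast of 13.0 kcal/mol for the barrier in enthalpy above the separated molecules at ωB97X-D/def2-TZVP//B3LYP-D3(BJ)/def2-SVP in the gas phase came out 2.7 kcal/mol too low.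

Next comes the geometry of that point. The transition state has a single imaginary frequency of 354i cm-1. C3-O2 makes up 36% of the stretching of the several forming and breaking bonds in the imaginary mode, and O2-O5 makes up 32% of the stretching of the several forming and breaking bonds in the imaginary mode. Its optimised structure has a C6-O2 distance of 2.26 Å at the transition state. The forecast of 2.15 Å for C6-O2 came out 0.11 Å too short, which counts as a hit. The other carbon shows a C3-O2 distance of 2.10 Å. On the proton's side, the transition state has an O2-H2 distance of 1.00 Å and an H2-O8 distance of 1.77 Å. The forecast of 1.35 Å for H2-O8 came out 0.42 Å too short. For O2-O5, compare an O2-O5 distance of 1.43 Å at the reactant end of the path with an O2-O5 distance of 1.80 Å at the transition state.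

Charges are IAO charges and bond orders are Wiberg bond orders in the IAO basis, at B3LYP-D3(BJ)/def2-SVP. How far has each bond come by then? O2-O5 stands at 44% of its change in bond order at the transition state, while O2-H2 stands at 6% of its change in bond order. C3-O2 stands at 30% of its change in bond order, and C6-O2 stands at 23% of its change in bond order. H2-O8 stands at 14% of its change in bond order. The several forming and breaking bonds have made 23% of their change in bond order on average. The blind forecast that the transition state would be central does not hold: the saddle point is early.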